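`CC[C:1]#[N+:8][CH2-:9].C=CC[CH:7]=[CH2:3]`

The structures as drawn place an ethyl group on C1 and an allyl group on C7: `CC[C:1]#[N+:8][CH2-:9].C=CC[CH:7]=[CH2:3]>>C=CC[C@@H:7]1[C:1](CC)=[N:8][CH2:9][CH2:3]1`. As drawn, from left to right, this step is a 1,3-dipolar cycloaddition of a nitrile ylide to an alkene. In the nitrile ylide, C1 is joined by a triple bond to N8, which bears the formal positive charge, and N8 is bonded to C9, a methylene carbon with the formal negative charge. C1 and C9 are the two ends of this three-atom chain, and they are the ylide's reacting carbons. The partner is a diene whose two carbon-carbon double bonds are separated by one methylene group. The double bond that reacts is C7-C3: C3 is a terminal methylene carbon with no substituent, and C7 bears one hydrogen and the allyl group, which holds the second double bond. Two bonds form. C1-C7 joins the ethyl-bearing end of the ylide to the substituted alkene carbon, and C9-C3 joins the methylene end of the ylide to the unsubstituted alkene carbon. C7-C3 drops to a single bond. The product has a new five-membered ring containing a carbon-nitrogen double bond at C1, and C7 is now a stereocentre. Harmonic frequencies, geometries and energies all come from B3LYP-D3(BJ)/def2-SVP; ideal gases, 1 atm each, 298.15 K; both barriers are heights above the separated molecules; throughout this class two molecules meet at the saddle point. Three terms lead from the electronic barrier to the free energy of activation: zero-point energy, thermal enthalpy, and minus the temperature times the entropy, each as a change. This step has an electronic barrier of 2.5 kcal/mol; in free energy it stands at 15.5 kcal/mol: a correction of +13.0 kcal/mol. The entropy term alone comes to +12.3 kcal/mol: at the saddle point two molecules move as one unit, and free motion has turned into vibration. +13.2 kcal/mol is the median correction over 250 of the class's steps, and +12.6 kcal/mol to +13.9 kcal/mol holds four in five of them; the step told here lies inside that range. To estimate a further step of this class, add 13.2 kcal/mol to its electronic barrier and expect to be within 0.7 kcal/mol, as for at least four in five counted steps. Applied here the rule yields 15.7 kcal/mol, the calculation 15.5 kcal/mol; that leaves 0.2 kcal/mol, which is inside the margin.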